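The forecaster could see the drawn structures and the bonds that change. It could see no number from the calculation. The step as drawn is `C[Si](C)(C)C[C@@H:2]1[CH:6]=[CH:8][CH2:1][O:4][S@:7]1=O>>C[Si](C)(C)C/[CH:2]=[CH:6]/[CH:8]=[CH2:1].O=[S:7]=[O:4]`.

The reactant is a ring of six atoms: C2, C6, C8, C1, O4 and S7. C2 carries the trimethylsilylmethyl group and is bonded to S7. S7 also bears an oxygen outside the ring. C6 and C8 share the one double bond of the ring, and C1 is a methylene group joined to O4. C2-S7 and C1-O4 break, so the ring opens at two places and falls into two molecules. C2-C6 rises to a double bond, C8-C1 rises to a double bond and C6-C8 drops to a single bond. O4-S7 rises to a double bond, and S7 leaves with its two oxygens as sulfur dioxide. The four carbons C2, C6, C8 and C1 stay behind as a diene with the trimethylsilylmethyl group on C2. 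

As drawn, from left to right, this step is a retro-hetero-Diels-Alder loss of sulfur dioxide from a sultine to a diene.

What should the two breaking bonds look like at the transition state? The forecaster reasoned that the carbon-sulfur bond was the longer and weaker of the pair. It argued that the silicon atom should stabilise the positive character developing at C2 as C2-S7 stretched. The forecaster concluded that C2-S7 should be stretched well beyond its normal value. It expected much less stretching in C1-O4 for want of any such assistance.

Where should the transition state stand between the two ends of the path? The forecaster pictured one bond far advanced and the other only beginning to break, and it judged that the transition state would be central.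

How high should the barrier be? The forecaster reasoned that the products would gain conjugation and a free molecule. It thought the silyl group would assist the stretching of the bond that limits the rate. It concluded that both should keep the barrier down.

Now the calculation, beginning on the sulfur side of the ring. The path opens with a C2-S7 distance of 1.93 Å at the reactant end of the path and arrives at a C2-S7 distance of 2.37 Å at the transition state. The forecast of 2.55 Å for C2-S7 came out 0.18 Å too long.

The oxygen side comes next. Here the optimised structures have a C1-O4 distance of 1.45 Å at the reactant end of the path and then a C1-O4 distance of 1.90 Å at the transition state. The forecast of 2.02 Å for C1-O4 came out 0.12 Å too long, which counts as a hit. Against the forecaster's expectation of much less stretching in C1-O4, however, the two bonds lengthen by about the same amount.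

What motion carries the molecule across the saddle point? The saddle point has a single imaginary frequency of 420i cm-1. C2-S7 makes up 14% of the stretching of the two breaking bonds in the imaginary mode, and C1-O4 makes up 86% of the stretching of the two breaking bonds in the imaginary mode.

How far has the whole bonding pattern moved at that point? By bond order is meant the Wiberg bond order in the IAO basis, by charge the IAO charge, at B3LYP-D3(BJ)/def2-SVP. The bond order of C2-S7 at the transition state, 0.37, is smaller than that of C1-O4, 0.45. Around the carbon chain the structure shows a C2-C6 bond order of 1.38 at the transition state, a C8-C1 bond order of 1.37 and a C6-C8 bond order of 1.46. The unit that leaves as sulfur dioxide has an O4-S7 bond order of 1.10. C2-S7 has made 56% of its change in bond order, and C1-O4 has made 51% of its change in bond order. On average the two breaking bonds stand at 53% of their change in bond order, and the calculation adds a synchronicity of 0.96 at the transition state. The two bonds are more nearly in step than in the forecaster's picture of one far advanced and the other only beginning to break. The blind forecast that the transition state would be central holds: the transition state is central.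

What remains is the energy of the step. The level is ωB97M-V/def2-TZVP//B3LYP-D3(BJ)/def2-SVP in the gas phase and the energies are given in free energy (low modes after Grimme, 1 M), unless something else is named; a barrier is counted from the minimum at the reactant end of the path. The path runs in one stage. Between its two ends the calculation gives a reaction energy of -3.6 kcal/mol in free energy (low modes after Grimme, 1 M) between the minima at the two ends of the path at ωB97M-V/def2-TZVP//B3LYP-D3(BJ)/def2-SVP in the gas phase. The climb comes out as a barrier of 20.3 kcal/mol in free energy (low modes after Grimme, 1 M) above the minimum at the reactant end of the path at ωB97M-V/def2-TZVP//B3LYP-D3(BJ)/def2-SVP in the gas phase. The blind forecast of 23.0 kcal/mol for the barrier in free energy (low modes after Grimme, 1 M) above the minimum at the reactant end of the path at ωB97M-V/def2-TZVP//B3LYP-D3(BJ)/def2-SVP in the gas phase came out 2.7 kcal/mol too high.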